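Which bonds have to be made and broken in `CC[C:7]#[N+:4][CH2-:2].C[C:6]#[C:1]Br>>CC[C:7]1=[N:4][CH2:2][C:6](C)=[C:1]1Br`?

The step drawn here, read from left to right, is a 1,3-dipolar cycloaddition of a nitrile ylide to an alkyne.

No bond breaks. Two bonds form, and the new bonds are C7-C1 and C2-C6.

What does the left side hold? The nitrile ylide `[CH2-:2][N+:4]#[C:7]CC` has an ethyl group on C7, and C7 is triply bonded to N4. N4 carries the formal positive charge. Its other neighbour, C2, is a methylene end with the formal negative charge. The alkyne `C[C:6]#[C:1]Br` carries a methyl group on C6 and a bromine atom on C1, and these two carbons share a triple bond.

What stands on the right side? The product `CC[C:7]1=[N:4][CH2:2][C:6](C)=[C:1]1Br` is a neutral five-membered ring with one nitrogen atom. In it, C7 is double-bonded to N4, and C1 is double-bonded to C6. The bromine atom sits on C1, next to C7.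

All energies are electronic energies in the gas phase; each reaction energy is taken between the separate, relaxed molecules of the two sides; both levels are run on one set of geometries, from B3LYP-D3(BJ)/def2-SVP. For this step the calculation gives a reaction energy of -99.4 kcal/mol at B3LYP-D3(BJ)/def2-SVP and of -94.4 kcal/mol at B3LYP-D3(BJ)/def2-TZVP, a shift of +5.0 kcal/mol. Within the class, over 296 counted steps, the same change of level shifts the reaction energy by +5.6 kcal/mol in the median, by +5.1 kcal/mol to +6.4 kcal/mol in eight of ten; this step is among those counted and lies under that span. As to a further step of the class, add 5.6 kcal/mol to its reaction energy at B3LYP-D3(BJ)/def2-SVP to estimate the one at B3LYP-D3(BJ)/def2-TZVP, usually to within 0.8 kcal/mol, as far as that span reaches from the median; what the margin covers is the shift's spread among the counted steps, not the error of either level. Applied to this step, the rule turns -99.4 kcal/mol into -93.8 kcal/mol (plus 5.6 kcal/mol), where B3LYP-D3(BJ)/def2-TZVP gives -94.4 kcal/mol; the difference, 0.6 kcal/mol, is inside the margin; since the margin is the span's longer side, a step beyond the end nearer the median can still lie inside it.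

How often such an estimate holds was counted on some computed cases of the class; for further cases it may hold less often.

This step's reaction energy is better taken from ωB97M-V/def2-TZVP, which on the same geometries gives -103.3 kcal/mol.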